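The bonds to account for stand in this reaction: `CO[C:1]([O:5][C@@H:8](c1ccccc1Cl)[CH:6]=[CH2:9])=[CH2:4]>>CO[C:1](=[O:5])[CH2:4][CH2:9]/[CH:6]=[CH:8]\c1ccccc1Cl`. C4-C9 forms. O5-C8 breaks.

I read the reactant atom by atom. C1 carries a methoxy group, O5 and the methylene end C4. O5 is joined to C8. C8 carries a chlorophenyl ring and C6. C6 is double-bonded to the methylene end C9. So the chain runs C4, C1, O5, C8, C6, C9, and its two ends meet. Now the other bonds. C1-O5 rises to a double bond. C4-C1 drops to a single bond. C8-C6 rises to a double bond. C6-C9 drops to a single bond. C1 ends up in an ester group. C8 ends up as an alkene carbon attached to the ring. As drawn, from left to right, this step is a Claisen-type [3,3]-sigmatropic rearrangement of an allyl vinyl or allyl aryl ether, sulfide or amine.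

Now the calculation. I take the saddle point and the minima on both sides as optimised at B3LYP-D3(BJ)/def2-SVP in the gas phase. At the saddle point the reacting atoms form a ring of six atoms, and its shape is a boat. Every other level is a single point on those structures. Two questions are open. What does each other level do to the barrier? How high is the barrier at each level? Here the level is B3LYP-D3(BJ)/def2-SVP in the gas phase, energies are told in electronic energy and a barrier is measured from the reactant at its lowest located minimum, save where something else is named.

I take the shifts one at a time. I begin with the dispersion term. At B3LYP-D3(BJ)/def2-SVP, in electronic energy, the D3(BJ) dispersion term lowers the barrier, counted from the reactant at its lowest located minimum, by 2.4 kcal/mol. Next I change the basis set. Going from B3LYP-D3(BJ)/def2-SVP to B3LYP-D3(BJ)/def2-TZVP//B3LYP-D3(BJ)/def2-SVP, in electronic energy in the gas phase, lowers the barrier, counted from the reactant at its lowest located minimum, by 1.6 kcal/mol. Then I change functional and basis set in one move. Going from B3LYP-D3(BJ)/def2-SVP to M06-2X/6-31G(d)//B3LYP-D3(BJ)/def2-SVP, in electronic energy in the gas phase, raises the barrier, counted from the reactant at its lowest located minimum, by 5.7 kcal/mol.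

Now the barriers themselves, in that same order. I begin at the level of the geometry, where the calculation gives a 23.7 kcal/mol barrier at B3LYP-D3(BJ)/def2-SVP in the gas phase, in electronic energy, above the reactant at its lowest located minimum. Next comes a 26.1 kcal/mol barrier at B3LYP/def2-SVP//B3LYP-D3(BJ)/def2-SVP in the gas phase, in electronic energy, above the reactant at its lowest located minimum. With the second basis set I arrive at a 22.1 kcal/mol barrier at B3LYP-D3(BJ)/def2-TZVP//B3LYP-D3(BJ)/def2-SVP in the gas phase, in electronic energy, above the reactant at its lowest located minimum. The remaining level brings a 29.4 kcal/mol barrier at M06-2X/6-31G(d)//B3LYP-D3(BJ)/def2-SVP in the gas phase, in electronic energy, above the reactant at its lowest located minimum.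

Now the other end of the path. What energy separates the product from the reactant? I keep the same order of levels. The level of the geometry holds a reaction energy of -38.3 kcal/mol at B3LYP-D3(BJ)/def2-SVP in the gas phase, in electronic energy, between the reactant and the product, each at its lowest located minimum. Next comes a reaction energy of -36.5 kcal/mol at B3LYP/def2-SVP//B3LYP-D3(BJ)/def2-SVP in the gas phase, in electronic energy, between the reactant and the product, each at its lowest located minimum. Then comes a reaction energy of -38.0 kcal/mol at B3LYP-D3(BJ)/def2-TZVP//B3LYP-D3(BJ)/def2-SVP in the gas phase, in electronic energy, between the reactant and the product, each at its lowest located minimum. The remaining level brings a reaction energy of -37.2 kcal/mol at M06-2X/6-31G(d)//B3LYP-D3(BJ)/def2-SVP in the gas phase, in electronic energy, between the reactant and the product, each at its lowest located minimum.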